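I start with what is drawn. One reactant is `CO[C:3]1=[N:4][C@@H:2](C[Si](C)(C)C)[CH2:8]1`, the other is `CO[C:3]1=[N:4][C@H:2](C2OCCO2)[CH2:8]1`. Each is a four-membered ring with a methoxy group on one carbon. The ring atoms are C3, N4, C2 and C8. C3 carries the methoxy group and a double bond to N4. C8 is a bare methylene between C3 and C2. C2 carries the group that varies: (trimethylsilyl)methyl in one member, a dioxolane ring in the other. The change sits directly on a reacting atom.

I fix the bond changes next. C8-C2 breaks. C8-C3 rises to a double bond. N4-C2 rises to a double bond. C3-N4 drops to a single bond. The (trimethylsilyl)methyl member opens to `C=C(/N=C/C[Si](C)(C)C)OC`, and the dioxolane member opens to `C=C(/N=C/C1OCCO1)OC`.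

What does the group on C2 do? The forecaster reasoned that the methoxy group would push density toward C8. It reasoned that C2 would then become partly positive as C8-C2 stretched. It expected the carbon-silicon bond one carbon away from C2 to donate into that positive character. The forecaster judged that the two oxygens on the acetal carbon of the dioxolane group would withdraw density from C2. The forecaster concluded that the (trimethylsilyl)methyl member should have the lower barrier, and it guessed a size for the gap.

Now the energies. Energies are given in electronic energy at ωB97M-V/def2-TZVP//B3LYP-D3(BJ)/def2-SVP in the gas phase, unless something else is named, and a barrier is counted from the reactant at its lowest located minimum. The direction first, as the calculation gives it: the blind forecast that the (trimethylsilyl)methyl member would have the lower barrier holds: the barrier in electronic energy above the reactant at its lowest located minimum at ωB97M-V/def2-TZVP//B3LYP-D3(BJ)/def2-SVP in the gas phase for the 1,3-dioxolan-2-yl member, 41.4 kcal/mol, is higher than that for the (trimethylsilyl)methyl member, 34.4 kcal/mol. In numbers, the barrier in electronic energy above the reactant at its lowest located minimum at ωB97M-V/def2-TZVP//B3LYP-D3(BJ)/def2-SVP in the gas phase of the (trimethylsilyl)methyl member lies 7.0 kcal/mol below that of the 1,3-dioxolan-2-yl member. And the size of the gap? The blind forecast of 2.0 kcal/mol for the gap by which the (trimethylsilyl)methyl member would lie below the other, both barriers taken in electronic energy above the reactant at its lowest located minimum at ωB97M-V/def2-TZVP//B3LYP-D3(BJ)/def2-SVP in the gas phase, came out 5.0 kcal/mol too small.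

Now I look at each transition state. The group stands on C2. The bond to ask about is C8-C2. By bond order is meant the Wiberg bond order in the IAO basis, at B3LYP-D3(BJ)/def2-SVP. The two members are about the same in the C8-C2 distance and the share of its change in bond order that C8-C2 has made, all at the transition state. Where does the saddle point sit along the path? The transition state is central in both members. Where does the step end? In the calculation, the reaction energy in electronic energy between the separate, relaxed molecules of the two sides at ωB97M-V/def2-TZVP//B3LYP-D3(BJ)/def2-SVP in the gas phase for the 1,3-dioxolan-2-yl member, 9.1 kcal/mol, is higher than that for the (trimethylsilyl)methyl member, 2.2 kcal/mol. One last look at the two barriers: the barrier in electronic energy above the reactant at its lowest located minimum at B3LYP-D3(BJ)/def2-SVP in the gas phase for the 1,3-dioxolan-2-yl member, 38.1 kcal/mol, is higher than that for the (trimethylsilyl)methyl member, 30.9 kcal/mol.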